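Notes for later. The forecaster saw the structures, the list of bonds that change, the level, the medium and what was asked; every number of the calculation stayed hidden from it. The step it looked at is this one: `C[N:2]([NH:7][CH:4](C)O)[CH3:3]>>C/[N:2]=[NH+:7]\[C-:4](C)O.[CH4:3]`.

Reading the left side: N2 carries C3 and a second methyl group and is joined to N7. N7 carries one hydrogen of its own and is joined to C4. C4 carries H4, a hydroxyl group and a methyl group. On the right stand methane, made of C3 and H4, and a fragment with a drawn double bond between N2 and N7, a formal plus charge on N7 and a formal minus charge on C4. So C3-H4 forms, C4-H4 breaks and C3-N2 breaks, all in the same step.

The forecaster pictured a cyclic hydrogen shift through H4, C4, N7, N2 and C3. It reasoned that such an array would be geometrically awkward, with H4 forced into a bent arrangement between two carbons that could not line up. The forecaster argued that C3, a saturated methyl carbon, would have no pi system to soften the approach of the hydrogen. It reasoned that the departing methane would be unable to hold partial negative charge or to assist departure. The forecaster thought the hydroxyl and methyl groups on C4 would lend some stabilization to the carbon left behind, but it judged that a small effect against a very unfavorable bond reorganization. From these costs the forecaster inferred its barrier. It reasoned that the cleavage at N2 and the hydrogen transfer would have to advance together, and it expected a central transition state. For the geometry there the forecaster guessed a stretched C4-H4 and a C3-H4 somewhat longer still.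

Now the calculation. The level is ωB97M-V/def2-TZVP//B3LYP-D3(BJ)/def2-SVP in the gas phase and the energies are given in electronic energy, unless something else is named; a barrier is counted from the minimum at the reactant end of the path. The step as a whole comes to a reaction energy of 28.0 kcal/mol in electronic energy between the minima at the two ends of the path at ωB97M-V/def2-TZVP//B3LYP-D3(BJ)/def2-SVP in the gas phase.

Next the climb to the saddle point. Keeping the structures of the saddle point and of the minima on both sides as B3LYP-D3(BJ)/def2-SVP gave them, the barrier in electronic energy above the minimum at the reactant end of the path in the gas phase is 71.7 kcal/mol at B3LYP-D3(BJ)/def2-SVP, 82.1 kcal/mol at M06-2X/def2-TZVP and 80.4 kcal/mol at ωB97M-V/def2-TZVP. The blind forecast of 64.0 kcal/mol for the barrier in electronic energy above the minimum at the reactant end of the path at ωB97M-V/def2-TZVP//B3LYP-D3(BJ)/def2-SVP in the gas phase lies 16.4 kcal/mol under the calculated value.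

Now the geometry of that saddle point, one bond at a time. C4 gives up H4, and the calculation has C4-H4 at 1.11 Å at the reactant end of the path and C4-H4 at 1.27 Å at the transition state. The forecast of 1.35 Å for C4-H4 is 0.08 Å longer than the calculated value and counts as a hit. Over on C3 the optimised structures have C3-H4 at 1.10 Å at the product end of the path and C3-H4 at 1.56 Å at the transition state. For this distance, the forecast of 1.45 Å for C3-H4 is 0.11 Å shorter than the calculated value. Side by side, C3-H4 at the transition state, 1.56 Å, is longer than C4-H4, 1.27 Å. The bond tying C3 to N2 shows C3-N2 at 1.45 Å at the reactant end of the path and C3-N2 at 2.45 Å at the transition state.

One definition before going on: by bond order is meant the Wiberg bond order in the IAO basis, by charge the IAO charge, at B3LYP-D3(BJ)/def2-SVP. The saddle point carries C3-H4 with a bond order of 0.37 at the transition state, C4-H4 with a bond order of 0.59 and C3-N2 with a bond order of 0.39. Between C4 and N7 there is C4-N7 with a bond order of 1.04. The bond order of C4-H4 at the transition state, 0.59, is larger than that of C3-N2, 0.39.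

Counting progress bond by bond, C3-H4 has covered 37% of the way to its product bond order at the transition state, and C4-H4 has covered 36% of the way to its product bond order. C3-N2 has covered 62% of the way to its product bond order. C3-N2 is further along than C3-H4 at the transition state, and C3-N2 is further along than C4-H4 at the transition state. The cleavage at N2 thus runs ahead of the hydrogen transfer, whereas the forecaster had expected the two to advance together. The three forming and breaking bonds have made 45% of their change in bond order on average at the transition state. Along the path the bonds change in one stage, and the saddle point has a synchronicity of 0.81 at the transition state. On where the saddle point lies, the blind forecast that the transition state would be central holds: the transition state is central.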